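Bonds to break, reading `C[C@:5]1(C2OCCO2)[CH2:9][C:2](=O)[O:3]1>>C[C:5](C1OCCO1)=[CH2:9].O=[C:2]=[O:3]`: C9-C2 and C5-O3; no bond forms between atoms that start out unjoined. The step drawn here, read from left to right, is a loss of carbon dioxide from a beta-lactone ([2+2] cycloreversion to an alkene). The reactant is a four-membered lactone: C5, C9, C2 and O3 make up the ring, with C2 as the carbonyl carbon and its exocyclic oxygen unlabelled. C5 is the ring carbon bonded to O3, and it carries a methyl group and a dioxolane ring, attached through the ring carbon that lies between the two dioxolane oxygens. C5 is also the one stereocentre drawn in the reactant. C9 sits between C5 and C2, a plain methylene with two hydrogens. Note to self: two neutral products, no formal charges anywhere. One is the alkene: C9-C5 rises to a double bond, with C9 now a terminal methylene and C5 an alkene carbon with no stereo mark. The other is carbon dioxide: O3-C2 rises to a double bond, and C2 ends up with two doubly bonded oxygens, O3 and the old carbonyl oxygen. A barrier is counted from the reactant at its lowest located minimum; every structure stays as optimised in the gas phase; a solvent model changes the energy alone; every barrier here is an electronic energy at B3LYP-D3(BJ)/def2-SVP. In the gas phase this step's barrier is 34.8 kcal/mol; in a conductor-like polarizable continuum model of acetonitrile it is 32.4 kcal/mol; the shift with the change of medium is -2.4 kcal/mol. Taking the 172 counted steps of the class together, the barrier shifts by a median of -4.1 kcal/mol, in eight of ten steps by -6.8 kcal/mol to -0.6 kcal/mol; this step is one of the counted; it lies within that span. With a further step of the class in view, its barrier in the gas phase less 4.1 kcal/mol stands for the one in the conductor-like model of acetonitrile, the margin being 3.5 kcal/mol (so far does the span reach from its median); the margin is as wide as the shift scatters in the class and says nothing of a model's accuracy; at 3.5 kcal/mol the margin is over half of the median's 4.1 kcal/mol: the rule says which way the barrier shifts rather than how far. This step's barrier by the rule is 34.8 kcal/mol less 4.1 kcal/mol, which is 30.7 kcal/mol; in the conductor-like model of acetonitrile the calculation finds 32.4 kcal/mol; the two lie 1.7 kcal/mol apart, inside the margin; with nothing taken off the gap would be 2.4 kcal/mol.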